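A: Start with the drawn reactant, `CC[C:8]1=[CH:2][C:7](=O)[C@H:3]1F`. Its ring has four carbon atoms. C3 bears the fluorine and one hydrogen, and it is bonded to C7 and C8. C7 bears the carbonyl oxygen. C8 bears the ethyl group and has its double bond to C2, which bears one hydrogen. The second path starts from `CC[C:8]1=[CH:2][C:7](=O)[C@@H:3]1F`, the same ring with C3 drawn in the opposite sense. The two drawings are mirror images, and either enantiomer can take either path.

B: Which bonds have to change?

A: C7-C3 breaks. C7-C2 rises to a double bond, and C7 ends up doubly bonded to both C2 and its oxygen, the ketene end of the product. C8-C3 rises to a double bond, and C2-C8 drops to a single bond.

B: So where is the fork, if both paths change the same bonds?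

A: It lies in the geometry of the alkene that C8 and C3 end up sharing. The E-alkene path ends at `CC/C(C=C=O)=C\F`, and the Z-alkene path ends at `CC/C(C=C=O)=C/F`.

B: What would one expect from the structures alone?

A: The forecaster reasoned that the two paths would differ only in how C3 turns. The forecaster pictured the fluorine turning outward on the E-alkene path. On the Z-alkene path the fluorine would turn inward toward the breaking bond.

B: And what should that do to the energy?

A: The forecaster argued that inward fluorine lone pairs would meet the filled breaking bond in a filled-filled repulsion. The forecaster thought that outward rotation would avoid that repulsion and that the carbon-fluorine antibonding orbital would accept some density from the breaking bond. It judged that hydrogen would be indifferent to going inward. The forecaster reasoned that the carbonyl at C7 would leave this picture unchanged. It thought that the ethyl group on C8 would be too remote from C3 to matter. The forecaster expected that the E-alkene path would have the lower barrier, and it guessed how wide the gap would be.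

B: Barriers are counted from the reactant at its lowest located minimum; unless something else is named they are given in electronic energy, in the gas phase, at ωB97M-V/def2-TZVP//B3LYP-D3(BJ)/def2-SVP. On the order of the two barriers, the blind forecast that the E-alkene path would have the lower barrier holds: the barrier in electronic energy above the reactant at its lowest located minimum at ωB97M-V/def2-TZVP//B3LYP-D3(BJ)/def2-SVP in the gas phase on the Z-alkene path, 38.5 kcal/mol, is higher than that on the E-alkene path, 26.0 kcal/mol. The blind forecast of 7.0 kcal/mol for the gap by which the E-alkene path would lie below the other, both barriers taken in electronic energy above the reactant at its lowest located minimum at ωB97M-V/def2-TZVP//B3LYP-D3(BJ)/def2-SVP in the gas phase, came out 5.5 kcal/mol too small.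

A: Now the gap itself, from the calculation. The barrier in electronic energy above the reactant at its lowest located minimum at ωB97M-V/def2-TZVP//B3LYP-D3(BJ)/def2-SVP in the gas phase of the Z-alkene path lies 12.5 kcal/mol above that of the E-alkene path.

B: And the verdict between the two?

A: The E-alkene path is favoured over the Z-alkene path, of the paths computed.

B: How do the two paths compare at the saddle point?

A: Bond progress needs a yardstick: by bond order is meant the Wiberg bond order in the IAO basis, at B3LYP-D3(BJ)/def2-SVP. Along the reaction path, the transition state is central in both paths.

B: And the breaking bond, C7-C3, at that point?

A: The two paths are about the same in the C7-C3 distance and the share of its change in bond order that C7-C3 has made, all at the transition state.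

B: What of the end points of each path, reactant against product?

A: The reaction energy in electronic energy between the separate, relaxed molecules of the two sides at ωB97M-V/def2-TZVP//B3LYP-D3(BJ)/def2-SVP in the gas phase on the E-alkene path, 0.1 kcal/mol, and that on the Z-alkene path, -0.8 kcal/mol, are about the same.

B: Last, the barriers at the level used for the geometries?

A: The barrier in electronic energy above the reactant at its lowest located minimum at B3LYP-D3(BJ)/def2-SVP in the gas phase on the E-alkene path, 22.5 kcal/mol, is lower than that on the Z-alkene path, 35.0 kcal/mol.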